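`n1[c:7]([S:6]CC(=O)O)[n:8](-[c:3]2[cH:2]ccc3ccc[cH:10][c:1]23)[c:4]2c1ccc[n:9]2`

The molecule consists of an imidazole ring fused to a pyridine ring, with a naphthalene attached at N8 through C3 and an acetic acid arm attached to C7 through S6: `n1[c:7]([S:6]CC(=O)O)[n:8](-[c:3]2[cH:2]ccc3ccc[cH:10][c:1]23)[c:4]2c1ccc[n:9]2`. Structures and energies rest on OrbMol v2, a neural network potential. The moving part is the bond N8-C3, which carries the naphthalene round against the fused rings. No bond forms or breaks: this is a biaryl-type turn through the plane. Next to the axis, C7 bears a sulfur substituent, C4 belongs to a fused ring, C1 belongs to a fused ring and C2 bears a hydrogen. Going through the plane brings C7 past C2 and C4 past C1. A second flat form, C7 beside C1, was left out.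

The forecaster began from the crowded flanks of N8-C3, with sulfur on one side and, on the other, N9 facing the peri hydrogen H10. At the start, the forecaster pictured the ring systems almost at right angles and slightly off square, as the flanks differ, for sulfur could not sit beside a coplanar naphthalene and a bond from nitrogen to aryl gained little from flattening. The chosen passage looked the kinder of the possible routes, with sulfur against the ordinary hydrogen H2 and with N9, which holds no hydrogen of its own, offering its lone pair to H10 in a mild, even attractive contact. The wide exterior angles of the five-membered ring seemed to splay the substituents away from the naphthalene as well. The main cost was taken to be sulfur against H2, with some strain from H10 meeting N9, and bending at N8 and C3 together with a swing of the side chain seemed able to ease both. On that reasoning, the forecaster committed to a moderate barrier.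

The geometries come first. At the transition state the twist about N8-C3 comes to 5°; it is about 80° at the start and about 70° at the end. The guess of 80° for the twist at the start met the computed value. The torsion C7-N8-C3-C1 is 172° at the transition state. At the saddle point, where C7 meets C2, S6···H2 is down to 2.15 Å. At the saddle point, where C4 meets C1, N9···H10 is down to 2.08 Å. The angle C7-N8-C3 reads 125° at the transition state, against 127° at the start and 127° at the end. At the start N8-C3 is 1.43 Å, at the transition state 1.45 Å, at the end 1.43 Å. The scale is gas-phase electronic energy, from the starting minimum, except where stated. The turn takes a climb of 27.6 kcal/mol in electronic energy to the saddle point. The barrier is that of a single initial conformer. The same step is also given as a barrier of 28.6 kcal/mol in free energy at 298 K, low modes after Grimme. The end lies at 0.7 kcal/mol in electronic energy against the start, which counts as level. In free energy at 298 K the end lies at 0.6 kcal/mol against the start. The potential imitates ωB97M-V in def2-TZVPD. For the barrier in electronic energy the forecast came to 12.0 kcal/mol, 15.6 kcal/mol too low.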